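The forecaster could see the structures, the bonds that change, the level and the medium. It could see no number of the calculation. The reaction in front of it was this: `C=CC[N:8]=[N+:6]=[N-:3].COC(=O)C[C:7]#[CH:1]>>C=CC[n:8]1[n:6][n:3][c:7](CC(=O)OC)[cH:1]1`.

The step drawn here, read from left to right, is a 1,3-dipolar cycloaddition of an azide to an alkyne.

Partner A is `C=CC[N:8]=[N+:6]=[N-:3]`, which bears N3, N6 and N8, and partner B is `[CH:1]#[C:7]CC(=O)OC`, which bears C1 and C7. In the drawing, the bonds N8-C1 and N3-C7 form, and the atoms N8, N6, N3, C7 and C1 close a five-membered ring. The allyl group stands on N8. C7 bears a methylene that carries the ester group, and C1 is the terminal alkyne carbon.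

What should such a pair cost? The forecaster reasoned that the allyl group and the ester group would be weak spectators. It thought the ester group too remote from the triple bond to conjugate with it. The forecaster judged the alkyne an unactivated terminal one and the azide an unactivated alkyl azide. In the forecaster's view the frontier orbitals of the two partners would be poorly matched. The forecaster argued that a free-energy barrier should add the entropic cost of bringing two molecules together to an electronic barrier.

What should the top of the path look like? The forecaster expected two forming bonds of nearly equal length, with N3-C7 slightly the shorter. It reasoned that the terminal nitrogen N3 would let its bond run slightly ahead, and that N8 with its allyl group would let its bond trail a little. It expected substantial pyramidalization at C7 and C1 by that point, a mistaken picture, since alkyne carbons bend rather than pyramidalize. The forecaster concluded that the transition state would be central.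

Now to the climb itself. The level is ωB97M-V/def2-TZVP//B3LYP-D3(BJ)/def2-SVP in the gas phase, the energies are given in free energy (low modes after Grimme, 1 M) and a barrier is counted from the separated molecules, unless something else is named. In electronic energy the calculation has a barrier of 13.5 kcal/mol above the separated molecules, in electronic energy at B3LYP-D3(BJ)/def2-SVP in the gas phase. Keeping the structures of the saddle point and of the minima on both sides as B3LYP-D3(BJ)/def2-SVP gave them, the barrier in free energy (low modes after Grimme, 1 M) above the separated molecules in the gas phase is 25.5 kcal/mol at B3LYP-D3(BJ)/def2-SVP, 30.9 kcal/mol at B3LYP/6-31G(d), 29.4 kcal/mol at M06-2X/6-31G(d), 29.4 kcal/mol at ωB97X-D/def2-SVP and 31.4 kcal/mol at ωB97M-V/def2-TZVP. The blind forecast of 38.0 kcal/mol for the barrier in free energy (low modes after Grimme, 1 M) above the separated molecules at ωB97M-V/def2-TZVP//B3LYP-D3(BJ)/def2-SVP in the gas phase came out 6.6 kcal/mol too high.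

What shape has the path, and where does it end? The path runs in one stage. For the whole step the calculation has a reaction energy that comes to -60.6 kcal/mol between the separate, relaxed molecules of the two sides, in free energy (low modes after Grimme, 1 M) at ωB97M-V/def2-TZVP//B3LYP-D3(BJ)/def2-SVP in the gas phase.

What does reaching the saddle point cost each of the two molecules? The electronic distortion energy of partner B at B3LYP-D3(BJ)/def2-SVP in the gas phase, 7.9 kcal/mol, is smaller than that of partner A, 18.1 kcal/mol. Set against that cost stands an electronic interaction energy of -12.6 kcal/mol between the two distorted partners at the transition state at B3LYP-D3(BJ)/def2-SVP in the gas phase. For the frontier orbitals of the separate molecules, the gap from the HOMO of partner B to the LUMO of partner A at B3LYP-D3(BJ)/def2-SVP, 6.5 eV, is smaller than the gap from the HOMO of partner A to the LUMO of partner B at B3LYP-D3(BJ)/def2-SVP, 7.1 eV.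

How far apart do the reacting atoms stand at the top? The optimised structure has an N8-C1 distance of 2.18 Å at the transition state. The forecast of 2.27 Å for N8-C1 came out 0.09 Å too long, which counts as a hit. The other forming bond comes in at an N3-C7 distance of 2.21 Å. The forecast of 2.20 Å for N3-C7 came out 0.01 Å too short, which counts as a hit. The new ring of the product holds an N8-C1 distance of 1.36 Å at the product end of the path and an N3-C7 distance of 1.37 Å.

Bond orders come next, and the bond orders are of Wiberg's kind, in the IAO basis, at B3LYP-D3(BJ)/def2-SVP. The saddle point carries a bond order of 0.28 for N8-C1 at the transition state and a bond order of 0.28 for N3-C7. Inside the two molecules, the computed structure has a bond order of 2.12 for N6-N3 and a bond order of 2.54 for C1-C7.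

How much of the whole change has happened by the top of the path? N8-C1 stands at 22% of its change in bond order, and N3-C7 stands at 21% of its change in bond order. At the transition state, N8-C1 and N3-C7 are about equally far along. The two forming bonds have made 21% of their change in bond order on average at the transition state. The blind forecast that the transition state would be central does not hold: the transition state is early.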